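`CC(C)Cc1ccc(-[c:2]2[n:3][n:1][n:5](C)[n:9]2)o1`

The ring carbon C2 carries a furan ring, which in turn bears an isobutyl group, and N5 carries a methyl group. C2 is bonded to N3 and N9, N5 is bonded to N1 and N9, and N3 and N1 are bonded to each other, so the five-membered ring is all nitrogen apart from C2. Drawn in full, the step is `CC(C)Cc1ccc(-[c:2]2[n:3][n:1][n:5](C)[n:9]2)o1>>CC(C)Cc1ccc([C:2]#[N+:9][N-:5]C)o1.[N:3]#[N:1]`. The step drawn here, read from left to right, is a loss of dinitrogen from a 2,5-disubstituted tetrazole to a nitrile imine. Two ring bonds break, C2-N3 and N5-N1, and N3 and N1 leave as dinitrogen. As drawn, the other product keeps C2, N9 and N5 in a chain, with a positive charge on N9 and a negative charge on N5.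

How hard should that be? The forecaster reasoned that the ring would have to give up its special stabilization before the triple bond of dinitrogen was finished. It reasoned that the new nitrile imine would be a high-energy dipole with separated charges. The furan ring should conjugate with the forming dipole and bring the barrier down somewhat. The methyl group on N5 should stabilize the negative charge only mildly.

For the whole step, dinitrogen should pay back much of what the ring gives up. The forecaster judged the nitrile imine to be a poorly stabilized dipole. The step should therefore stay endothermic on electronic energy alone, and the furan conjugation should keep that cost moderate.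

To put a height on the climb, note that the level is ωB97M-V/def2-TZVP//B3LYP-D3(BJ)/def2-SVP in the gas phase and the energies are given in electronic energy, unless something else is named; a barrier is counted from the reactant at its lowest located minimum. Opening the ring costs a barrier of 51.6 kcal/mol in electronic energy above the reactant at its lowest located minimum at ωB97M-V/def2-TZVP//B3LYP-D3(BJ)/def2-SVP in the gas phase. The blind forecast of 41.0 kcal/mol for the barrier in electronic energy above the reactant at its lowest located minimum at ωB97M-V/def2-TZVP//B3LYP-D3(BJ)/def2-SVP in the gas phase came out 10.6 kcal/mol too low. The minimum at the reactant end of the path is a starting point of its own, and from there the calculation shows a barrier of 50.8 kcal/mol in electronic energy above the minimum at the reactant end of the path at ωB97M-V/def2-TZVP//B3LYP-D3(BJ)/def2-SVP in the gas phase.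

The method can be changed as well. Keeping the structures of the saddle point and of the minima on both sides as B3LYP-D3(BJ)/def2-SVP gave them, the barrier in electronic energy above the reactant at its lowest located minimum in the gas phase is 43.8 kcal/mol at B3LYP-D3(BJ)/def2-SVP, 51.3 kcal/mol at ωB97X-D/6-311+G(d,p), 55.3 kcal/mol at ωB97X-D/def2-SVP and 51.6 kcal/mol at ωB97M-V/def2-TZVP. Taken one at a time, in electronic energy in the gas phase, the change from B3LYP-D3(BJ)/def2-SVP to ωB97X-D/6-311+G(d,p)//B3LYP-D3(BJ)/def2-SVP raises the barrier, counted from the reactant at its lowest located minimum, by 7.5 kcal/mol. In the same way, in electronic energy in the gas phase, the change from B3LYP-D3(BJ)/def2-SVP to ωB97X-D/def2-SVP//B3LYP-D3(BJ)/def2-SVP raises the barrier, counted from the reactant at its lowest located minimum, by 11.5 kcal/mol.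

Solvent comes last. Going from the gas phase to a conductor-like polarizable continuum model of acetonitrile at B3LYP-D3(BJ)/def2-SVP, in electronic energy, raises the barrier, counted from the reactant at its lowest located minimum, by 3.3 kcal/mol, and going from the gas phase to the SMD (solvation model based on density) continuum model of acetonitrile at B3LYP-D3(BJ)/def2-SVP, in electronic energy, raises the barrier, counted from the reactant at its lowest located minimum, by 4.4 kcal/mol. Likewise, going from the gas phase to a conductor-like polarizable continuum model of toluene at B3LYP-D3(BJ)/def2-SVP, in electronic energy, raises the barrier, counted from the reactant at its lowest located minimum, by 1.9 kcal/mol, and going from the gas phase to the SMD (solvation model based on density) continuum model of toluene at B3LYP-D3(BJ)/def2-SVP, in electronic energy, raises the barrier, counted from the reactant at its lowest located minimum, by 2.7 kcal/mol.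

That leaves where the step leads. The step has a reaction energy of 25.5 kcal/mol in electronic energy between the separate, relaxed molecules of the two sides at ωB97M-V/def2-TZVP//B3LYP-D3(BJ)/def2-SVP in the gas phase. The blind forecast of 10.0 kcal/mol for the reaction energy in electronic energy between the separate, relaxed molecules of the two sides at ωB97M-V/def2-TZVP//B3LYP-D3(BJ)/def2-SVP in the gas phase came out 15.5 kcal/mol too low. Its path shows a reaction energy of 23.3 kcal/mol in electronic energy between the minima at the two ends of the path at ωB97M-V/def2-TZVP//B3LYP-D3(BJ)/def2-SVP in the gas phase. The same path shows a reaction energy of 21.3 kcal/mol in electronic energy between the minima at the two ends of the path at B3LYP-D3(BJ)/def2-SVP in the gas phase.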